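A: Here is the step: `C1C[C:7]([CH3:1])([N+:6](=[O:3])[O-:4])C1>>C1C[C:7](=[CH2:1])C1.[N:6](=[O:3])[OH:4]`. H1-O4 has to form, and H1-C1 and C7-N6 have to break.

The step drawn here, read from left to right, is a five-centre loss of nitrous acid from a nitroalkane.

B: What sits on the reacting atoms?

A: C7 belongs to a four-membered carbon ring and carries the methyl carbon C1 and the nitro nitrogen N6. H1 is one of the methyl hydrogens, and O4 is one of the two oxygens on N6. In the drawn product, C1-C7 rises to a double bond.

B: So H1 travels from C1 to O4 while N6 leaves C7. Is that one event, or does an intermediate stand between the two changes?

A: Along the path the bonds change in one stage, and along the path H1-C1 and H1-O4 change together.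

B: What does the saddle point look like?

A: The optimised structure has lengths of 1.29 Å for H1-O4 and 1.34 Å for H1-C1 and 2.33 Å for C7-N6 at the transition state. The starting minimum has H1-C1 at 1.10 Å at the reactant end of the path and C7-N6 at 1.53 Å. Bond orders are Wiberg bond orders in the IAO basis and charges are IAO charges, at B3LYP-D3(BJ)/def2-SVP.

B: On that measure, how far has each bond come?

A: H1-O4 has made 51% of its change in bond order at the transition state, H1-C1 has made 56% of its change in bond order, and C7-N6 has made 79% of its change in bond order. At the transition state, C7-N6 is further along than H1-C1.

B: Where does that put the saddle point between the two ends?

A: The three forming and breaking bonds have made 62% of their change in bond order on average at the transition state, and this is a late transition state.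

B: Which motions make up the reaction mode there?

A: The saddle point has a single imaginary frequency of 1304i cm-1. H1-O4 makes up 50% of the stretching of the three forming and breaking bonds in the imaginary mode, H1-C1 makes up 50% of the stretching of the three forming and breaking bonds in the imaginary mode, and C7-N6 makes up 0% of the stretching of the three forming and breaking bonds in the imaginary mode.

B: And the charge, what happens at the nitrogen and at the travelling hydrogen?

A: For the nitrogen, the calculation places 0.55 e on N6 at the reactant end of the path and 0.25 e on N6 at the transition state. For the hydrogen, the pair is 0.15 e on H1 at the reactant end of the path and 0.28 e on H1 at the transition state.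

B: How high is the pass?

A: Unless something else is named, an energy here is an electronic energy at ωB97M-V/def2-TZVP on geometries from B3LYP-D3(BJ)/def2-SVP in the gas phase and a barrier is counted from the minimum at the reactant end of the path. The calculation gives a 46.9 kcal/mol barrier in electronic energy above the minimum at the reactant end of the path at ωB97M-V/def2-TZVP//B3LYP-D3(BJ)/def2-SVP in the gas phase.

B: And where does the step end?

A: The computed path closes with a reaction energy that comes to 18.9 kcal/mol in electronic energy between the minima at the two ends of the path at ωB97M-V/def2-TZVP//B3LYP-D3(BJ)/def2-SVP in the gas phase.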